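`O=[C:8]1[CH2:6][C@H:2]2N[C@@H:7]12`

The bonds C8-C6, C2-C7, C8-C7 and C6-C2 are the ones at stake in `O=[C:8]1[CH2:6][C@H:2]2N[C@@H:7]12>>O=[C:8]=[CH:7]N[CH:2]=[CH2:6]`. Sorted by what happens to the bonds, this step stands with steps that start from one molecule, from two public data sets, recomputed alike, in which likewise two carbon-carbon bonds break and two carbon-carbon single bonds become double bonds. Membership goes by the changing bonds and by which of them share an atom, not by what else the molecule bears; the largest member has 10 non-hydrogen atoms.

What is the starting molecule? It is a fused bicyclic molecule with five ring atoms. The four-membered ring runs C8, C6, C2, C7 and is a cyclobutanone. The three-membered ring is an aziridine, in which a nitrogen bearing one hydrogen bridges C2 and C7. The two rings share the C2-C7 bond.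

What does each reacting atom carry? C8 is the carbonyl carbon, with its oxygen and no hydrogen. C6 is a methylene carbon. C2 and C7 each bear one hydrogen and the nitrogen, and each is a stereocentre as drawn.

Which bonds change? C8-C6 breaks and C2-C7 breaks. C8-C7 rises to a double bond, and C6-C2 rises to a double bond. At the saddle point the reacting atoms form a ring of four atoms.

What is new in the product? The product is an open chain. C8 carries its oxygen and a double bond to C7, a ketene unit, and C6 is a terminal methylene carbon double-bonded to C2, a vinyl group on the nitrogen.

On geometries from B3LYP-D3(BJ)/def2-SVP throughout: electronic energies in the gas phase, with barriers from the minimum at the reactant end of the path. The barrier of this step: 29.9 kcal/mol at M06-2X/def2-TZVP; 29.2 kcal/mol at ωB97M-V/def2-TZVP; the move, -0.7 kcal/mol. Over 67 steps of the class, computed alike, that change has a median of +2.1 kcal/mol; its middle eight tenths run from -0.6 kcal/mol to +3.0 kcal/mol: this step lies under the lower end of that span. The class moves by +2.1 kcal/mol in the median, by less than its allowance; on a single step the median may help or not; the barrier at ωB97M-V/def2-TZVP of a next step computed alike is estimated by its barrier at M06-2X/def2-TZVP with the class's median added, give or take 2.7 kcal/mol: of the steps counted, eight of ten or more bear that out. Taken as it is, this step's barrier at M06-2X/def2-TZVP misses the one at ωB97M-V/def2-TZVP by 0.7 kcal/mol; with the median added it reads 32.0 kcal/mol and misses by 2.8 kcal/mol: outside the allowance; on this step the median added makes the miss larger, not smaller. This step belongs to the 67 steps counted.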